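Student: When the hydroperoxide anion meets this secondary bromide, what happens to the two bonds at the central carbon along the way, and how high is the climb?

Start with what the drawings show. The anion is `O[O-:7]`: two oxygen atoms joined to each other, one carrying a hydrogen, the other, O7, carrying the formal negative charge. The bromide is `CC[CH:5](CC)[Br:3]`: C5 holds one hydrogen, two ethyl groups and the bromine Br3. On the product side stand `CC[CH:5](CC)[O:7]O` and `[Br-:3]`. Comparing the two sides, the carbon skeleton is the same, the oxygen-oxygen link is still there, and the formal negative charge now sits on bromine. Only two bonds differ. O7-C5 forms. C5-Br3 breaks.

That leaves several open questions. Where do O7 and Br3 stand relative to C5 near the beginning of the stretch in which these bonds change? Where on that stretch does the transition state lie? Which of the two bonds has come further there? How high is the barrier? And what does C5 look like once the top has been passed?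

Two conventions are needed for the answers. For the bonding, the charges are IAO charges and the bond orders are of Wiberg's kind, in the IAO basis. For the energies, unless something else is named, an energy here is an electronic energy at B3LYP-D3(BJ)/ma-def2-SVP (with p functions on hydrogen) in a conductor-like polarizable continuum model of acetonitrile, and a barrier is counted from the complex of the two partners; the geometries were optimised in that medium too.

Now walk the path from the reactant end, and look at the distance from O7 to C5 and at the bond that C5 has to bromine. In the calculation, 3% into the stretch of the path in which the bonds change, the electronic energy at B3LYP-D3(BJ)/ma-def2-SVP (with p functions on hydrogen) in a conductor-like polarizable continuum model of acetonitrile stands at 4.3 kcal/mol above the complex of the two partners; O7-C5 is 2.85 Å long (bond order 0.04), C5-Br3 is 2.16 Å long (0.79).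

The next thing to look for is the top of the profile. On the computed path, the transition state lies at 30% of the stretch of the path in which the bonds change. As for its character, judged by how far the bond changes have come, the transition state is early. How do the two bonds compare at that place? There, at the transition state, O7-C5 is less advanced than C5-Br3. Does the path pause anywhere between the two changes? According to the bond orders, along the path the bonds change in one stage.

You can also ask where each bond reaches the midpoint of its own change. For the bond to bromine, C5-Br3 is half changed at 35% of the stretch of the path in which the bonds change. For the bond to oxygen, O7-C5 is half changed at 60% of that stretch.

Beyond the top, keep your eye on the same two distances at C5, and on the sign of the energy. At the next stop, 75% into the stretch of the path in which the bonds change, the electronic energy at B3LYP-D3(BJ)/ma-def2-SVP (with p functions on hydrogen) in a conductor-like polarizable continuum model of acetonitrile stands at 9.8 kcal/mol below the complex of the two partners; O7-C5 is 1.91 Å long (bond order 0.63), C5-Br3 is 2.88 Å long (0.08).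

What remains is the height of the climb itself. The path's own level yields a barrier in electronic energy above the complex of the two partners at B3LYP-D3(BJ)/ma-def2-SVP (with p functions on hydrogen) in a conductor-like polarizable continuum model of acetonitrile that comes to 7.0 kcal/mol. A single-point energy on the same geometries gives a barrier in electronic energy above the complex of the two partners at ωB97M-V/def2-TZVP//B3LYP-D3(BJ)/ma-def2-SVP (with p functions on hydrogen) in a conductor-like polarizable continuum model of acetonitrile that comes to 9.3 kcal/mol.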